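`COC(OC)[C:8]#[N+:6][S-:1].C[C:2]#[C:9]C=O`

A sceptic trusts only what can be checked, and the drawing can be checked. Look hard at what sits on the reacting atoms. C8 carries a carbon bearing two methoxy groups, and a triple bond joins C8 to N6. N6 holds the positive formal charge; S1, bonded to N6, holds the negative one. In the other partner a triple bond joins C2 and C9: C2 carries a methyl group, C9 a formyl group. The whole change as drawn is `COC(OC)[C:8]#[N+:6][S-:1].C[C:2]#[C:9]C=O>>COC(OC)[c:8]1[n:6][s:1][c:2](C)[c:9]1C=O`.

As drawn, from left to right, this step is a 1,3-dipolar cycloaddition of a nitrile sulfide to an alkyne.

Which end meets which? The labels settle that much without any calculation. S1 goes to C2, the carbon with the methyl group, and C8 goes to C9, the carbon with the formyl group. C8-C9 forms and S1-C2 forms. C8-N6 and C9-C2 stand as triple bonds on the left and as ring bonds on the right. The product as drawn holds a five-membered ring. The methoxy groups, the methyl group and the formyl group all stay outside that ring.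

Everything past this point needs the calculation, and its terms come in now. Unless something else is named, an energy here is an electronic energy at B3LYP-D3(BJ)/def2-SVP in the gas phase, and a barrier is counted from the complex of the two partners. The bond orders are of Wiberg's kind, in the IAO basis.

Where do the atoms of C8-C9 and S1-C2 stand at the outset? At 1% of the stretch of the path in which the bonds change the electronic energy at B3LYP-D3(BJ)/def2-SVP in the gas phase is 6.7 kcal/mol above the complex of the two partners, with C8-C9 at 2.68 Å (bond order 0.04), S1-C2 at 2.92 Å (0.09).

How high is the climb? The calculation gives a barrier of 11.1 kcal/mol in electronic energy above the complex of the two partners at B3LYP-D3(BJ)/def2-SVP in the gas phase. Beside it stands a barrier of 13.3 kcal/mol in electronic energy above the complex of the two partners at ωB97M-V/def2-TZVP//B3LYP-D3(BJ)/def2-SVP in the gas phase.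

Where does that transition state lie? The transition state lies at 26% of the stretch of the path in which the bonds change. Does that make it early or late? Judged by how far the bond changes have come, the transition state is early.

Which of the two new bonds has come further there, S1-C2 or C8-C9? At the transition state, S1-C2 and C8-C9 are about equally far along. At what point of the stretch is each of them half changed? C8-C9 is half changed at 49% of the stretch of the path in which the bonds change, and S1-C2 is half changed at 53% of that stretch.

And what has become of C8-C9 and S1-C2 at the close of the stretch? At 100% of the stretch of the path in which the bonds change the electronic energy at B3LYP-D3(BJ)/def2-SVP in the gas phase is 61.6 kcal/mol below the complex of the two partners, with C8-C9 at 1.48 Å (bond order 1.16), S1-C2 at 1.84 Å (1.13). At 100% of that stretch the path is not yet at its end: the energy there lies 12.0 kcal/mol above the minimum at the product end of the path. The step has a -73.6 kcal/mol reaction energy in electronic energy between the minima at the two ends of the path at B3LYP-D3(BJ)/def2-SVP in the gas phase.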